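I start from the drawing: `C=[C:9](C)[O:4]C.N/[CH:2]=[CH:6]\N>>C=[C:9](C)[CH:2](N)[CH:6](N)[O:4]C`. On seeing these structures, the forecaster thought of a four-center addition of a sigma bond across a pi bond. The ring would hold C9, C2, C6 and O4.

Before I follow that thought, I read the structures for myself. Partner A is `C=[C:9](C)[O:4]C`, which bears O4 and C9, and partner B is `N/[CH:2]=[CH:6]\N`, which bears C2 and C6. C9 carries a methylene, a methyl and O4. O4 carries its own methyl. C2 and C6 are joined by the double bond, and each bears an amino group. Two bonds form: C9-C2 and O4-C6. One bond breaks: C9-O4. C6-C2 drops to a single bond. The methylene on C9 is still there in the product. That is the bookkeeping, and I commit to it.

Now I follow the reasoning toward a barrier. The forecaster reasoned that moving a strong sigma bond onto a pi bond in four centers would be orbitally unfavourable. It thought that breaking a carbon-oxygen bond at a vinylic carbon would add to the cost. Polarity was thought to lower the price. The forecaster pictured partner B as extremely electron rich. One amino group should push density onto C2. That carbon could then begin to bond to C9. The forecaster mistakenly thought that the other amino group should stabilise the positive character expected at C6, though both roles belong to the amino group on C6. The forecaster concluded that the barrier would be costly but payable.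

The same reasoning led to the geometry. The forecaster expected the new C9-C2 bond to be moderately advanced at the saddle point. It reasoned that oxygen-carbon bond formation would lag, so O4-C6 should be the longer forming bond. The forecaster judged that bond making and bond breaking would be partial and balanced in energy. That balance should make the transition state central.

Now I turn to the calculation. Orbitals come first, since they are properties of the separate molecules. Partner A brings the HOMO of partner A at -6.1 eV at B3LYP-D3(BJ)/def2-SVP. Partner B brings the HOMO of partner B at -4.8 eV at B3LYP-D3(BJ)/def2-SVP. Across the two possible pairings, the gap from the HOMO of partner A to the LUMO of partner B at B3LYP-D3(BJ)/def2-SVP, 7.5 eV, is larger than the gap from the HOMO of partner B to the LUMO of partner A at B3LYP-D3(BJ)/def2-SVP, 5.8 eV.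

How many stages does the path have? The path runs in one stage.

How high is the climb? I need a yardstick before any energy: the level is ωB97M-V/def2-TZVP//B3LYP-D3(BJ)/def2-SVP in the gas phase and the energies are given in electronic energy, unless something else is named; a barrier is counted from the separated molecules. The climb comes out as a 50.7 kcal/mol barrier in electronic energy above the separated molecules at ωB97M-V/def2-TZVP//B3LYP-D3(BJ)/def2-SVP in the gas phase. The blind forecast of 38.0 kcal/mol for the barrier in electronic energy above the separated molecules at ωB97M-V/def2-TZVP//B3LYP-D3(BJ)/def2-SVP in the gas phase lies 12.7 kcal/mol under the calculated value.

Next I want the distances at the saddle point. I begin with the carbon-carbon contact. The optimised structure has C9-C2 at 1.64 Å at the transition state. The forecast of 2.15 Å for C9-C2 is 0.51 Å longer than the calculated value. Toward the end of the path stands C9-C2 at 1.52 Å at the product end of the path.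

I go on to the oxygen-carbon contact. The same structure has O4-C6 at 2.14 Å at the transition state. The forecast of 2.30 Å for O4-C6 is 0.16 Å longer than the calculated value. Its final value is O4-C6 at 1.42 Å at the product end of the path.

What about the bond that breaks? It starts as C9-O4 at 1.35 Å at the reactant end of the path and reaches C9-O4 at 1.63 Å at the transition state.

Distances alone leave me short of a full account, so I add two further measures. By bond order is meant the Wiberg bond order in the IAO basis, by charge the IAO charge, at B3LYP-D3(BJ)/def2-SVP.

Where does the charge sit? On C9 I read 0.24 e on C9 at the reactant end of the path and 0.19 e on C9 at the transition state. On O4 I read -0.32 e on O4 at the reactant end of the path and -0.47 e on O4 at the transition state. On C6 I read -0.09 e on C6 at the reactant end of the path and 0.13 e on C6 at the transition state. On C2 I read -0.12 e on C2 at the reactant end of the path and -0.04 e on C2 at the transition state. For each molecule as a whole, partner B has given up 0.49 e of charge at the transition state, and partner A has taken up 0.49 e of charge at the transition state.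

Now the bond orders. The saddle point has a bond order of 0.82 for C9-C2 at the transition state, a bond order of 0.21 for O4-C6 and a bond order of 0.64 for C9-O4. The bond between the two amino carbons carries a bond order of 1.04 for C6-C2.

How far has each bond come? C9-C2 has covered 82% of the way to its product bond order, and O4-C6 has covered 22% of the way to its product bond order. C9-O4 has covered 42% of the way to its product bond order. At the transition state, C9-C2 is further along than O4-C6. Along the reaction coordinate, the sequence is plain to state: along the path C9-C2 changes before O4-C6, and along the path C9-C2 changes before C9-O4.

One question remains: where on the path does the saddle point stand? The three forming and breaking bonds have made 49% of their change in bond order on average at the transition state. The blind forecast that the transition state would be central holds: the saddle point is central.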